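`CC(C)(C)[C@:7]1(C)[CH:8]=[CH:3][O:5]1>>CC(C)(C)/[C:7](C)=[CH:8]/[CH:3]=[O:5]`

`C[Si](C)(C)C[C@:7]1(C)[CH:8]=[CH:3][O:5]1>>C[Si](C)(C)C/[C:7](C)=[CH:8]/[CH:3]=[O:5]`

The pair shown is made of two reactions of a single class: from left to right as drawn, a four-electron ring opening of a 2H-oxete each time.

The single change between the two structures is the group on C7: a tert-butyl group in the tert-butyl member, a (trimethylsilyl)methyl group in the (trimethylsilyl)methyl member. On the left-hand side of each reaction stands a four-membered ring of C7, C8, C3 and O5. C7 is the saturated ring carbon, bonded to O5 and C8 and bearing the varied group. C8 and C3 share the ring's double bond, and O5 closes the ring through its single bonds to C3 and C7. On the right-hand side stands an open chain of C7, C8, C3 and O5, which ends in a carbonyl group. Between the two sides, O5-C7 breaks and the ring is gone. O5-C3 rises to a double bond, C8-C7 rises to a double bond, and C3-C8 drops to a single bond. The varied group sits on C7 on each side, an atom whose bonds change. In the tert-butyl member, the quaternary carbon of the group is bonded to C7. In the (trimethylsilyl)methyl member, a methylene carbon is bonded to C7, and the silicon atom is bonded to that methylene carbon.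

Right-hand side less left-hand side, taken between the reactant and the product, each at its lowest located minimum: that is either member's reaction energy; the four numbers rest on the structures optimised at B3LYP-D3(BJ)/def2-SVP, on which the harmonic frequencies are computed at the same level; a difference of 1.0 kcal/mol or less is too close to call; above that, the lower reaction energy is the more negative or less positive one; the level B3LYP-D3(BJ)/def2-SVP and the gas phase are common to the four reaction energies; in the zero-point-corrected energy each molecule's electronic energy is raised by the zero-point energy of its harmonic vibrations.

The reaction energies in electronic energy are -25.8 kcal/mol (the tert-butyl member) and -29.7 kcal/mol (the (trimethylsilyl)methyl member); the two differ by 3.9 kcal/mol, with the (trimethylsilyl)methyl member the lower.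

The tert-butyl member's reaction energy in the zero-point-corrected energy amounts to -26.2 kcal/mol, the (trimethylsilyl)methyl member's to -30.1 kcal/mol: the (trimethylsilyl)methyl member is lower in reaction energy by 3.9 kcal/mol.

On paper, the (trimethylsilyl)methyl member's reaction forwards and the tert-butyl member's backwards add up to an exchange, whose energy is the (trimethylsilyl)methyl member's reaction energy less the tert-butyl member's.

On going from electronic energy to the zero-point-corrected energy the reaction energy of the tert-butyl member shifts by -0.4 kcal/mol, the one of the (trimethylsilyl)methyl member by -0.4 kcal/mol: the difference stays at -3.9 kcal/mol, the same to the tenth.

For this class the count runs over 368 pairs, which draw on 264 reactions: a reaction energy shifts by 0.5 kcal/mol in the median, a difference by 0.1 kcal/mol (sizes only); eight in ten differences change by 0.3 kcal/mol at most; ranking is possible in electronic energy for 303 pairs: in the zero-point-corrected energy the ranking comes out the same in 298, opposite in none, too close to call in 5; that count includes this pair.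

Given a further pair from this class, take the difference in the zero-point-corrected energy to be its value in electronic energy: within 0.3 kcal/mol of that value eight times out of ten; the lower member stays the lower in 298 of 303 pairs that can be ranked; single reaction energies are shifted at least twice as much, 0.5 kcal/mol against 0.1 kcal/mol in the median; agreement between the two settings is counted; the accuracy of the harmonic treatment is a separate matter.

In this pair the difference is the same to the tenth at both settings, within the rule's 0.3 kcal/mol; in electronic energy as in the zero-point-corrected energy, the lower reaction energy belongs to the (trimethylsilyl)methyl member.

How often such an estimate holds was counted on some computed cases of the class; for further cases it may hold less often.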